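Let us put the step on the board: `C1CC1[C:5]#[N+:1][O-:4].C1COC([C:9]#[N:6])O1>>C1COC([c:9]2[o:4][n:1][c:5](C3CC3)[n:6]2)O1`. Two bonds have to form, C5-N6 and O4-C9, and the drawing shows none breaking outright. C5-N1 and N6-C9 are triple bonds on the left, and on the right both lie inside the new ring, which also holds N1-O4. The step drawn here, read from left to right, is a 1,3-dipolar cycloaddition of a nitrile oxide to a cyano group. Partner A is `[O-:4][N+:1]#[C:5]C1CC1`, which bears N1, O4 and C5, and partner B is `[N:6]#[C:9]C1OCCO1`, which bears N6 and C9.

What stands next to the reacting atoms? C5 carries a cyclopropyl ring. C9 is attached to a ring carbon that stands between two oxygens. That ring is five-membered and is drawn alike on both sides.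

So we have questions on the board. How close are the reacting atoms at the saddle point? Has one new bond come further than the other? Which partner gives electrons, and what does it cost to bend each partner into shape? How high is the climb, and where does the step end?

Take the geometry. In the optimised saddle structure, the five reacting atoms form a ring. The two new contacts show lengths of 2.10 Å for C5-N6 and 2.10 Å for O4-C9 at the transition state. For scale, the path finishes with C5-N6 measuring 1.38 Å at the product end of the path and O4-C9 measuring 1.33 Å.

How far has each bond come? The charges are IAO charges and the bond orders are of Wiberg's kind, in the IAO basis, at B3LYP-D3(BJ)/def2-SVP. The saddle point has C5-N6 with a bond order of 0.29 at the transition state and O4-C9 with a bond order of 0.27. At the transition state, C5-N6 and O4-C9 are about equally far along, and the calculation assigns a synchronicity of 0.97 at the transition state. Across the pair, the two forming bonds have made 23% of their change in bond order on average at the transition state. The transition state is early, and the path has a single stage.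

Now the electrons. At the saddle point, partner A has given up 0.05 e of charge at the transition state, and partner B has taken up 0.05 e of charge at the transition state.

From here on we need energies. Unless the sentence names something else, read every energy as enthalpy at B3LYP-D3(BJ)/def2-TZVP on geometries from B3LYP-D3(BJ)/def2-SVP in the gas phase and every barrier as measured from the separated molecules. Turning to the frontier orbitals, the gap from the HOMO of partner A to the LUMO of partner B at B3LYP-D3(BJ)/def2-SVP, 6.7 eV, is smaller than the gap from the HOMO of partner B to the LUMO of partner A at B3LYP-D3(BJ)/def2-SVP, 8.5 eV.

What about the cost of bending? In the calculation, the electronic distortion energy of partner B at B3LYP-D3(BJ)/def2-SVP in the gas phase, 4.1 kcal/mol, is smaller than that of partner A, 22.4 kcal/mol. On the other side of the ledger stands an electronic interaction energy of -19.1 kcal/mol between the two distorted partners at the transition state at B3LYP-D3(BJ)/def2-SVP in the gas phase.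

That brings us to the climb itself, where the calculation gives a barrier of 10.9 kcal/mol at B3LYP-D3(BJ)/def2-TZVP//B3LYP-D3(BJ)/def2-SVP in the gas phase, in enthalpy, above the separated molecules. The step ends with a reaction energy of -50.3 kcal/mol at B3LYP-D3(BJ)/def2-TZVP//B3LYP-D3(BJ)/def2-SVP in the gas phase, in enthalpy, between the separate, relaxed molecules of the two sides.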